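`C[B:9](C)[O:8][CH:1]=[CH2:2].CC[CH:3]=[O:6]`

Two bonds have to be made, C2-C3 and B9-O6, and one has to be broken, O8-B9, in this step: `C[B:9](C)[O:8][CH:1]=[CH2:2].CC[CH:3]=[O:6]>>CC[C@H:3]([CH2:2][CH:1]=[O:8])[O:6][B:9](C)C`. As drawn, from left to right, this step is an aldol addition of a boron enolate to an aldehyde over a ring of six in which boron passes from the enolate's oxygen to the aldehyde's.

What do you start from? The left side holds two molecules. The first, `[CH2:2]=[CH:1][O:8][B:9](C)C`, is the boron enolate: a double bond joins C1 and C2, C2 is a methylene end, C1 carries one hydrogen and O8, and O8 links C1 to B9, which bears two methyl groups. The second, `CC[CH:3]=[O:6]`, is the aldehyde: C3 carries one hydrogen and an ethyl group, and it is double-bonded to O6.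

And the right side? You find one molecule, `CC[C@H:3]([CH2:2][CH:1]=[O:8])[O:6][B:9](C)C`. What has C3 become? It is a stereocentre, drawn as one configuration, with four different neighbours: hydrogen, the ethyl group, O6 and C2. O6-C3 drops to a single bond. C2-C1 drops to a single bond, and C2 now stands as a methylene group between C3 and C1. C1-O8 rises to a double bond, and C1 with its hydrogen is a new aldehyde group.

One set of geometries, optimised at B3LYP-D3(BJ)/def2-SVP, serves both levels; the comparison is of electronic energies in the gas phase; each reaction energy is taken between the separate, relaxed molecules of the two sides. This step's reaction energy reads -26.7 kcal/mol at B3LYP-D3(BJ)/def2-SVP and -21.8 kcal/mol at B3LYP-D3(BJ)/def2-TZVP: the reaction energy shifts by +4.9 kcal/mol. Over 54 counted steps of this class, the median shift is +4.9 kcal/mol, with eight of ten between +3.9 kcal/mol and +5.6 kcal/mol; this step is among those counted and lies inside that span. With a further step of this class in hand, the class's rule gives its reaction energy at B3LYP-D3(BJ)/def2-TZVP as the one at B3LYP-D3(BJ)/def2-SVP plus 4.9 kcal/mol, with a margin of 1.0 kcal/mol, that span's farthest reach from its median; what the margin covers is the shift's spread among the counted steps, not the error of either level. Worked on this step, -26.7 kcal/mol plus 4.9 kcal/mol makes -21.8 kcal/mol: the value at B3LYP-D3(BJ)/def2-TZVP, to the tenth.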